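Which groups sit on the reacting atoms of this step? You can read them off the drawing, `CC[C:2]#[N+:6][CH2-:9].C[C:3]#[C:1]c1cccc(F)c1>>CC[C:2]1=[N:6][CH2:9][C:1](c2cccc(F)c2)=[C:3]1C`: an ethyl group on C2, two hydrogens on C9, a methyl group on C3, and on C1 a phenyl ring that bears a fluorine meta to its point of attachment. The step drawn here, read from left to right, is a 1,3-dipolar cycloaddition of a nitrile ylide to an alkyne.

Now take the two molecules on the left one at a time. What is `[CH2-:9][N+:6]#[C:2]CC`? It is the nitrile ylide, a three-atom chain running from C2 through N6 to C9. You see a positive formal charge on N6 and a negative one on C9, and C2 is joined to N6 by a triple bond. And `C[C:3]#[C:1]c1cccc(F)c1`? It is the alkyne, with C3 and C1 joined by a triple bond, and each of these two carbons carries one substituent.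

What stands on the right? A single neutral molecule, `CC[C:2]1=[N:6][CH2:9][C:1](c2cccc(F)c2)=[C:3]1C`, with a five-membered ring made of C2, N6, C9, C1 and C3. Nitrogen is the one heteroatom in that ring. Which bonds are new? Two bonds form: C2-C3 joins the ethyl-bearing end of the ylide to the methyl-bearing alkyne carbon, and C9-C1 joins the methylene end to the aryl-bearing alkyne carbon. Which bonds are gone? No bond breaks as drawn. C3-C1 is a double bond in the product, and the ring's other double bond lies between C2 and N6. The formal charges of N6 and C9 are gone from the drawing, and C9 is now a ring methylene flanked by N6 and C1.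

By reaction energy is meant the difference between the separate, relaxed molecules of the two sides; the energies are electronic, in the gas phase; the geometries come from B3LYP-D3(BJ)/def2-SVP and stay the same at both levels. The reaction energy of this step is -91.1 kcal/mol at B3LYP-D3(BJ)/def2-SVP, -85.4 kcal/mol at B3LYP-D3(BJ)/def2-TZVP: a shift of +5.7 kcal/mol. In this class, with 296 steps counted, shifts run from +5.1 kcal/mol to +6.4 kcal/mol in eight cases of ten, with a median of +5.6 kcal/mol; this step is among those counted and lies inside that span. For a further step in this class, the class's rule gives that step's reaction energy at B3LYP-D3(BJ)/def2-TZVP as the one at B3LYP-D3(BJ)/def2-SVP plus 5.6 kcal/mol, give or take 0.8 kcal/mol, as far as that span reaches from the median; what the margin covers is the shift's spread among the counted steps, not the error of either level. For this step the rule yields -91.1 kcal/mol plus 5.6 kcal/mol, that is -85.5 kcal/mol, where B3LYP-D3(BJ)/def2-TZVP gives -85.4 kcal/mol; the two values lie 0.1 kcal/mol apart, inside the margin. B3LYP-D3(BJ)/def2-TZVP puts this step's reaction energy too high: on the same geometries ωB97M-V/def2-TZVP gives -95.1 kcal/mol.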